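On the bond ledger of `C[n:5]1[n:6][c:7](-c2ccccc2F)[o:8][c:4]1=O>>C[N-:5][N+:6]#[C:7]c1ccccc1F.O=[C:4]=[O:8]`, the drawing asks for no new connection between atoms and for two breaks: C7-O8 breaks and N5-C4 breaks. The starting material is a neutral five-membered ring that runs N5, N6, C7, O8, C4 and back to N5. C4 is a ring carbonyl carbon: it holds an oxygen outside the ring by a double bond and sits between O8 and N5. N5 carries a methyl group. N6 carries no group; it is joined to N5 and double-bonded to C7. C7 carries a phenyl ring with a fluorine on the ring carbon next to the point of attachment. Once both breaks are made, the five-membered ring is open and the molecule comes apart into two fragments. C4 and O8 leave as carbon dioxide: C4-O8 rises to a double bond, and C4 now bears two doubly bound oxygens. The other product is an open chain: C7 is triple-bonded to N6, N6 bears a formal positive charge, and N5 bears a formal negative charge beside its methyl group.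

Of this reaction's class 47 reactions are computed by us and summarised on a card (the numbers of one class's reactions, counted together); each is, as drawn, a loss of carbon dioxide from a 1,3,4-oxadiazol-2(3H)-one to a nitrile imine; these reactions all start from a 3-methyl-1,3,4-oxadiazol-2-one with an aryl or hetaryl group at position 5, a 3-ethyl-1,3,4-oxadiazol-2-one with an aryl or hetaryl group at position 5, or a 5-methyl-1,3,4-oxadiazol-2-one with an aryl or hetaryl group on nitrogen 3. Measured from the minimum at the reactant end of the path, every barrier here is an electronic energy at ωB97M-V/def2-TZVP//B3LYP-D3(BJ)/def2-SVP in the gas phase. On the card the middle eight tenths of the barriers run from 58.5 kcal/mol to 62.3 kcal/mol, around a median of 60.2 kcal/mol. Tried on its own members, each left out in turn, the median of the others misses the calculated barrier by 1.3 kcal/mol on the mean; 79% of these estimates lie within two kcal/mol. Left out in its turn, this reaction is given 60.2 kcal/mol. 59.2 kcal/mol is the barrier from this reaction's own calculation. Held against the range that eight in ten of the card's barriers fill, this barrier lies inside it. The estimate is 1.0 kcal/mol too high; this miss is smaller than the card's mean error, 1.3 kcal/mol. At the saddle point, eight of ten of the card's reactions show C7-O8 at 2.28 Å to 2.48 Å; estimate 2.46 Å, calculation 2.47 Å; eight of ten of the card's reactions show N5-C4 at 1.66 Å to 1.77 Å; estimate 1.68 Å, calculation 1.66 Å.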